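Study notes on one step, with the drawing up front: `COC(=O)[C:7]1=[CH:9][C:8](=O)[C:6]1(C)C>>COC(=O)[C:7]([CH:9]=[C:8]=O)=[C:6](C)C`.

The forecaster's first thought on seeing the structures was that opening the four-membered ring should be what drives the step.

Reading the drawing comes next. The ring holds C7, C9, C8 and C6. C7 carries the ester group and is double-bonded to C9, which bears the one ring hydrogen. C8 is the ring carbonyl carbon, and C6 carries two methyl groups. On the right of the arrow the ring is gone: C8-C6 breaks, C8-C9 rises to a double bond, C7-C6 rises to a double bond, and C9-C7 drops to a single bond. The product keeps every ring carbon, now as an open chain running from C6 through C7 and C9 to C8. The oxygen stays on C8 and the ester stays on C7.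

The step drawn here, read from left to right, is an electrocyclic ring opening of a cyclobutenone to a vinylketene.

The forecaster reasoned that the ester on C7 would stay conjugated at both ends of the path. It thought the ester would help delocalize electrons at the transition state, and it expected no real penalty at either end. The forecaster argued that the two methyl groups on C6 should weaken the breaking bond. It expected them to stabilize partial positive or radical character on C6 during the stretch. The forecaster judged that this opening would release no great amount of energy. The forecaster concluded that the transition state would be central. It pictured C8-C6 as clearly stretched at that point. The barrier, it reasoned, would come out somewhat below that of an unsubstituted cyclobutene.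

Now to the calculation, one quantity at a time. The path runs in one stage. The saddle point on that path has a single imaginary frequency of 551i cm-1.

How high is the climb? Unless something else is named, an energy here is an electronic energy at ωB97M-V/def2-TZVP on geometries from B3LYP-D3(BJ)/def2-SVP in the gas phase, and a barrier is counted from the minimum at the reactant end of the path. For this opening the calculation gives a 31.3 kcal/mol barrier in electronic energy above the minimum at the reactant end of the path at ωB97M-V/def2-TZVP//B3LYP-D3(BJ)/def2-SVP in the gas phase. The blind forecast of 28.0 kcal/mol for the barrier in electronic energy above the minimum at the reactant end of the path at ωB97M-V/def2-TZVP//B3LYP-D3(BJ)/def2-SVP in the gas phase came out 3.3 kcal/mol too low. The step as drawn comes with a reaction energy of -0.6 kcal/mol in electronic energy between the minima at the two ends of the path at ωB97M-V/def2-TZVP//B3LYP-D3(BJ)/def2-SVP in the gas phase.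

What does the bond being cleaved measure? The optimised structures have C8-C6 measuring 1.57 Å at the reactant end of the path and then C8-C6 measuring 2.09 Å at the transition state. The forecast of 2.15 Å for C8-C6 came out 0.06 Å too long, which counts as a hit.

Now the electrons. By bond order is meant the Wiberg bond order in the IAO basis, by charge the IAO charge, at B3LYP-D3(BJ)/def2-SVP. For the carbonyl carbon the calculation has 0.37 e on C8 at the reactant end of the path and 0.38 e on C8 at the transition state. The bond being cleaved is assigned a bond order of 0.41 for C8-C6. The three remaining ring bonds carry a bond order of 1.34 for C8-C9, a bond order of 1.26 for C7-C6 and a bond order of 1.38 for C9-C7. C8-C6 stands at 57% of its change in bond order. The blind forecast that the transition state would be central holds: this is a central transition state.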